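Which groups sit on the reacting atoms of `[H]/N=[CH:8]\[N:9](C)[CH:1]=[C:2]=N>>[H]/N=[C:2]1/[CH:1](/[CH:8]=N\[H])[N:9]1C`? N9 carries a methyl group and two further carbons, C8 and C1. C8 has one hydrogen and a doubly bonded imino group. C1 has one hydrogen and a double bond to C2, and C2 has a double bond to an imino nitrogen, so C1, C2 and that nitrogen make up a chain of cumulated double bonds. The reactant is a single open chain.

What changes in this step is this: a carbon-carbon bond forms, a carbon-nitrogen bond forms, a carbon-nitrogen bond breaks and a carbon-carbon double bond becomes a single bond; the class of this step holds steps that start from one molecule, taken from two public data sets and computed anew, that share one pattern of such changes with it. Of a structure only the changing bonds, and which of them have an atom in common, decide on membership; 10 non-hydrogen atoms is the largest member's size.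

Which bonds change between the labelled atoms? The N9-C8 bond breaks and the C8-C1 bond forms, which moves C8 from nitrogen to carbon. Across the chain, the N9-C2 bond forms, and C1-C2 drops to a single bond. At the saddle point the reacting atoms form a ring of four atoms.

What is new in the product? A three-membered ring of C1, C2 and N9 has closed. N9 bears the methyl group and two ring carbons, C2 bears the imino group as a double bond outside the ring, and C1 bears one hydrogen and C8 with its imino group.

On geometries from B3LYP-D3(BJ)/def2-SVP throughout: electronic energies in the gas phase, with barriers from the minimum at the reactant end of the path.

Between B3LYP/def2-SVP and B3LYP-D3(BJ)/def2-SVP this step's barrier moves by -0.5 kcal/mol: from 74.6 kcal/mol to 74.1 kcal/mol. Its class, 182 steps computed alike, has a median of -0.7 kcal/mol for that change, with eight of ten from -1.8 kcal/mol to +0.2 kcal/mol: this step lies inside that span. A median move of -0.7 kcal/mol is less than the scatter around it: the allowance counts for more than the median; take the barrier at B3LYP/def2-SVP of a next step computed alike and add the median of its class; the barrier at B3LYP-D3(BJ)/def2-SVP should lie within 1.1 kcal/mol of that: eight of ten or more of the counted steps lay inside. Left as it stands, this step's 74.6 kcal/mol at B3LYP/def2-SVP lies 0.5 kcal/mol from its barrier at B3LYP-D3(BJ)/def2-SVP; the sum with the median, 73.9 kcal/mol, is 0.2 kcal/mol off, within the allowance. This step is itself among the 182 steps counted.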